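Let's begin with what you can see in the drawings. Take the chloro member, `O=[C:2]=[CH:3]Cl.FC(F)(F)[CH:1]=[O:9]>>O=[C:2]1[C@H:3](Cl)[C@@H:1](C(F)(F)F)[O:9]1`. The aldehyde `[O:9]=[CH:1]C(F)(F)F` has a trifluoromethyl group and a hydrogen on C1, and C1 is bonded to the oxygen O9. The ketene `O=[C:2]=[CH:3]Cl` has an oxygen on its central carbon C2, and its terminal carbon C3 bears a hydrogen and a chlorine. Which bonds change? C3-C1 is a new bond and C2-O9 is a new bond, while C3-C2 drops to a single bond and C1-O9 drops to a single bond. The product `O=C1O[C@H](C(F)(F)F)[C@H]1Cl` is a four-membered ring.

What differs from member to member? Only the group on C3. The bromo member starts from `O=[C:2]=[CH:3]Br`, the methyl member from `C[CH:3]=[C:2]=O` and the fluoro member from `O=[C:2]=[CH:3]F`, each with the same aldehyde. You can sort them into two kinds: three members put a halogen atom straight onto C3, and one puts a carbon there. In all four, the group sits directly on a reacting atom, one bond away from C2.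

What would you expect from the drawings alone? The forecaster reasoned that a group on C3 should lower the barrier if it made C2 poorer in electrons and eased the negative charge arriving on C3. Halogens were expected to do both through their inductive pull, and a methyl group was expected to push electron density into the ketene and give the highest barrier of the set. The forecaster thought that fluorine would also donate a lone pair into the pi system and stabilise the starting ketene (a mistake, since fluorine is known to destabilise a ketene), which would make fluoro the slowest of the halogens. It reasoned that chlorine would pair good inductive pull with much weaker donation and would give the lowest barrier of all. Bromine was expected to lie close to chlorine but slightly above it.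

Now to the calculation, and one convention: unless something else is named, an energy here is an electronic energy at ωB97M-V/def2-TZVP on geometries from B3LYP-D3(BJ)/def2-SVP in the gas phase, and a barrier is counted from the separated molecules. How high are the barriers? The blind forecast that the barriers would rise in the order the chloro member, the bromo member, the fluoro member and the methyl member does not hold: in rising order of the barrier in electronic energy above the separated molecules at ωB97M-V/def2-TZVP//B3LYP-D3(BJ)/def2-SVP in the gas phase: the fluoro member, 11.1 kcal/mol; the chloro member, 16.1 kcal/mol, and the bromo member, 16.8 kcal/mol, about the same; the methyl member, 17.9 kcal/mol. Across the series the calculation finds a range of 6.8 kcal/mol between the lowest and the highest value of the barrier in electronic energy above the separated molecules at ωB97M-V/def2-TZVP//B3LYP-D3(BJ)/def2-SVP in the gas phase in the series. Beside it stands a range of 8.2 kcal/mol between the lowest and the highest value of the barrier in electronic energy above the separated molecules at B3LYP-D3(BJ)/def2-SVP in the gas phase in the series.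

What about the reaction energies of these ring closures? In rising order of the reaction energy in electronic energy between the separate, relaxed molecules of the two sides at ωB97M-V/def2-TZVP//B3LYP-D3(BJ)/def2-SVP in the gas phase: the fluoro member, -49.3 kcal/mol; the chloro member, -42.3 kcal/mol; the methyl member, -41.1 kcal/mol, and the bromo member, -40.9 kcal/mol, about the same. Does the reaction energy go along with the barrier here? Among the four members, in every pair that differs in both, the lower barrier in electronic energy above the separated molecules at ωB97M-V/def2-TZVP//B3LYP-D3(BJ)/def2-SVP in the gas phase goes with the lower reaction energy between the separate, relaxed molecules of the two sides; in one further pair the barrier differs though the reaction energy does not.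

Next comes the transition state itself, with one more convention: by bond order is meant the Wiberg bond order in the IAO basis, by charge the IAO charge, at B3LYP-D3(BJ)/def2-SVP. Start at C2, which carries the ketene oxygen: in rising order of the charge on C2 at the transition state: the fluoro member, 0.44 e; the chloro member, 0.48 e, and the bromo member, 0.49 e, and the methyl member, 0.50 e, about the same. Then on to C3, which bears the group that varies: in rising order of the charge on C3 at the transition state: the bromo member, -0.36 e; the chloro member, -0.31 e; the methyl member, -0.26 e; the fluoro member, -0.02 e. Does the charge on C3 at the transition state go along with the barrier? Among the four members, in three of the five pairs that differ in both, the lower barrier in electronic energy above the separated molecules at ωB97M-V/def2-TZVP//B3LYP-D3(BJ)/def2-SVP in the gas phase goes with the less negative charge on C3 at the transition state, in the other two with the more negative: the two do not go one way together.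

Last come the distances at the transition state. The transition state is early in all four members. In the optimised structures of the halogen members you find C2-O9 at 2.02 Å at the transition state of the fluoro member, C2-O9 at 2.00 Å at the transition state of the chloro member and C2-O9 at 2.04 Å at the transition state of the bromo member. The methyl structure has C2-O9 at 2.10 Å at the transition state of the methyl member. Turn now to C3-C1: in rising order of the length of C3-C1 at the transition state: the methyl member, 2.03 Å; the bromo member, 2.10 Å; the chloro member, 2.16 Å; the fluoro member, 2.25 Å. Does the C3-C1 distance at the transition state go along with the barrier? Among the four members, in every pair that differs in both, the lower barrier in electronic energy above the separated molecules at ωB97M-V/def2-TZVP//B3LYP-D3(BJ)/def2-SVP in the gas phase goes with the longer C3-C1 distance at the transition state.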